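`C/[C:9](C(=O)C(F)(F)F)=[S+:4]\[O-:2].C[C:1]#[C:5]CO`

Let's start at the board, and you read the groups off the two partners with me. On the first partner, C9 carries a methyl group and a carbonyl group, and that carbonyl group in turn bears a trifluoromethyl group. C9 is drawn double to S4, and S4 carries O2, with a formal plus charge on S4 and a formal minus charge on O2. On the second partner, a triple bond joins C1 and C5. C1 bears a methyl group, and C5 bears a hydroxymethyl group. Here is the step as drawn: `C/[C:9](C(=O)C(F)(F)F)=[S+:4]\[O-:2].C[C:1]#[C:5]CO>>C[C@@:9]1(C(=O)C(F)(F)F)[S:4][O:2][C:5](CO)=[C:1]1C`.

The step drawn here, read from left to right, is a 1,3-dipolar cycloaddition of a sulfine (a thiocarbonyl oxide) to an alkyne. This sulfine has two forms, and this step starts from the one with the larger group on carbon across from the oxygen; its barrier and reaction energy count from that form alone.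

Now read the right-hand side with me. C9 is bonded to C1, and O2 is bonded to C5: these are the two new bonds. C9-S4 is drawn double on the left and single on the right, and C1-C5 is drawn triple on the left and double on the right. The drawn product holds a five-membered ring of three carbons, one sulfur and one oxygen. Walk around it and you meet C9, S4, O2, C5 and C1, and then you are back at C9. The methyl group and the carbonyl group both stay on C9.

Two things stay open, and you will meet them as questions on the way. You also need the terms of the calculation. Here the level is B3LYP-D3(BJ)/def2-SVP in the gas phase, energies are told in electronic energy and a barrier is measured from the complex of the two partners, save where something else is named. Bond orders are Wiberg bond orders in the IAO basis.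

Keep your eye on the pairs C9 with C1 and O2 with C5. 2% of the way along the stretch of the path in which the bonds change, the electronic energy at B3LYP-D3(BJ)/def2-SVP in the gas phase lies 12.8 kcal/mol above the complex of the two partners; C9-C1 measures 2.60 Å (bond order 0.07), O2-C5 measures 2.62 Å (0.05).

Where does the transition state lie? The transition state is reached at 38% of the stretch of the path in which the bonds change. Is that early or late? Early or late is judged here by the bond orders: on average the two forming bonds have come 34% of their way at the transition state (early under 40%, late over 60%), which makes it early; the place on the way, in per cent of the stretch, is a second measure. And how high is it? The calculation finds a barrier that comes to 23.5 kcal/mol above the complex of the two partners, in electronic energy at B3LYP-D3(BJ)/def2-SVP in the gas phase. Beside it stands a barrier that comes to 30.5 kcal/mol above the complex of the two partners, in electronic energy at ωB97M-V/def2-TZVP//B3LYP-D3(BJ)/def2-SVP in the gas phase.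

Do C9-C1 and O2-C5 change together, or one after the other? Along the path O2-C5 lags behind C9-C1. C9-C1 has made half of its change by 42% of the stretch of the path in which the bonds change, and O2-C5 has made half of its change by 58% of that stretch. The path has a single stage.

Now look at C9 with C1 and O2 with C5 once more. 76% of the way along the stretch of the path in which the bonds change, the electronic energy at B3LYP-D3(BJ)/def2-SVP in the gas phase lies 3.1 kcal/mol below the complex of the two partners; C9-C1 measures 1.61 Å (bond order 0.90), O2-C5 measures 1.79 Å (0.74).

At 76% of that stretch the path is not yet at its end: the energy there lies 41.8 kcal/mol above the minimum at the product end of the path. The step carries a -44.9 kcal/mol reaction energy between the minima at the two ends of the path, in electronic energy at B3LYP-D3(BJ)/def2-SVP in the gas phase. The def2-SVP basis is too small for the bonds of oxidised sulfur. With the geometries unchanged, a better level, ωB97M-V/def2-TZVP, gives this step a reaction energy of -41.5 kcal/mol.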